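`C[c:5]1[n:6][n:1][n:2](-c2ccc(-c3cccc(F)c3)cc2)[n:4]1`

C5-N6 and N2-N1 are the two bonds to follow through `C[c:5]1[n:6][n:1][n:2](-c2ccc(-c3cccc(F)c3)cc2)[n:4]1>>C[C:5]#[N+:4][N-:2]c1ccc(-c2cccc(F)c2)cc1.[N:6]#[N:1]`.

As drawn, from left to right, this step is a loss of dinitrogen from a 2-substituted tetrazole to a nitrile imine.

What is the molecule on the left? It is a five-membered ring of one carbon atom and four nitrogen atoms. Going round from the carbon, the labels run C5, N6, N1, N2, N4, and N4 is bonded back to C5.

What sits on this ring? C5 bears a methyl group. N2 bears a phenyl ring, and that ring carries a second phenyl ring at its para position. The second ring has one fluorine atom, meta to the link between the two rings. N6, N1 and N4 carry no substituent.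

Which bonds are gone on the right? C5-N6 and N2-N1 are lost, and the ring opens.

Which bonds are new? No bond joins two atoms that were unbonded in the reactant. The ring bonds C5-N4 and N1-N6 stand as triple bonds on the product side.

What are the two molecules on the right? N6 and N1 make up dinitrogen, `N#N`. The other product, `C[C:5]#[N+:4][N-:2]c1ccc(-c2cccc(F)c2)cc1`, is an open chain that runs from the methyl carbon through C5 and N4 to N2, with a single bond from N4 to N2. N4 has a formal positive charge and N2 a formal negative charge, and N2 bears the aryl group.

Electronic energies in the gas phase are used throughout; the geometries come from B3LYP-D3(BJ)/def2-SVP and stay the same at both levels; by reaction energy is meant the difference between the separate, relaxed molecules of the two sides.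

The reaction energy of this step is 21.3 kcal/mol at B3LYP-D3(BJ)/def2-SVP, 14.9 kcal/mol at B3LYP-D3(BJ)/def2-TZVP; the shift is -6.4 kcal/mol.

Over 274 counted steps of this class, the shift has a median of -7.1 kcal/mol, eight of ten from -7.6 kcal/mol to -6.4 kcal/mol; among those counted, this step lies at the upper end of that span.

With a further step of this class in hand, take 7.1 kcal/mol off its reaction energy at B3LYP-D3(BJ)/def2-SVP to estimate the one at B3LYP-D3(BJ)/def2-TZVP, allowing 0.7 kcal/mol, that span's farthest reach from its median; such a margin covers the move from one level to the other and says nothing of the error left at the second.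

On this step: 21.3 kcal/mol less 7.1 kcal/mol gives 14.2 kcal/mol, where B3LYP-D3(BJ)/def2-TZVP gives 14.9 kcal/mol; the two values lie 0.7 kcal/mol apart, inside the margin.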